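In `FC(F)(F)[n:4]1[n:2][cH:3][n:8][n:7]1>>FC(F)(F)[N-:4][N+:2]#[CH:3].[N:8]#[N:7]`, the bonds C3-N8 and N4-N7 have to break, and no bond has to be made between atoms that were unconnected. As drawn, from left to right, this step is a loss of dinitrogen from a 2-substituted tetrazole to a nitrile imine. The left side is one molecule, a five-membered ring of four nitrogens and one carbon, running round as N4, N2, C3, N8, N7. N4 carries the trifluoromethyl group and C3 carries one hydrogen. Cutting the ring at the two breaking bonds gives two molecules on the right side. One is dinitrogen, made of N7 and N8, and N7-N8 rises to a triple bond. The other is an open chain of N4, N2 and C3, drawn with a formal negative charge on N4 and a formal positive charge on N2. In this chain, C3-N2 rises to a triple bond. Only the level of the energy changes: the geometries are those of B3LYP-D3(BJ)/def2-SVP; all energies are electronic energies in the gas phase; reaction energies are differences between the separate, relaxed molecules of the two sides. This step's reaction energy reads 8.0 kcal/mol at M06-2X/def2-TZVP and 11.3 kcal/mol at ωB97M-V/def2-TZVP; that is a shift of +3.3 kcal/mol. For this class (274 counted steps), the shift has a median of +3.6 kcal/mol, eight of ten from +3.0 kcal/mol to +5.4 kcal/mol; among those counted, this step lies inside that span. Given a further step of the class, the class's rule gives its reaction energy at ωB97M-V/def2-TZVP as the one at M06-2X/def2-TZVP plus 3.6 kcal/mol, give or take 1.8 kcal/mol (how far the span above reaches from its median); the margin is on the shift between the two levels alone, not on how accurate either level is. This step by the rule: 8.0 kcal/mol plus 3.6 kcal/mol comes to 11.6 kcal/mol; the value computed at ωB97M-V/def2-TZVP is 11.3 kcal/mol; the difference, 0.3 kcal/mol, is inside the margin.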